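Start with what the forecaster could see, and what not. It had the drawn structures, the list of bonds that change, and the question; it had no energy, no length and no bond order. You have the same view for the moment, so look at the reactant `C[C@@H](C#N)[C@H:8]([OH:9])[CH3:6]`. C8 carries the hydroxyl group, whose oxygen is O9 and whose hydrogen is H9, and it carries the methyl carbon C6. On the other side of C8 sits the carbon that bears the cyano group.

What has to happen? C6-H9 forms. O9-H9 breaks, and C6-C8 breaks. The methyl group leaves with H9 as methane, `[CH4:6]`, and what remains is the aldehyde `C[C@@H](C#N)[CH:8]=[O:9]`. The reacting atoms O9, H9, C6 and C8 close a ring of four atoms at the transition state.

Now the reasoning from the structures alone. The forecaster reasoned that all the changes would come in a single event with no intermediate. It reasoned that the carbon-carbon bond to be broken should be strong and unactivated. The forecaster thought that the hydrogen would have to pass between two atoms forced into an acute and poorly aligned arrangement. It expected the new bond to hydrogen and the new carbonyl bond to pay back only part of the cost at the saddle point. The neighbouring groups were expected to give hardly any help, though the forecaster thought the cyano group might ease carbonyl character at C8 slightly. The forecaster concluded that the barrier should lie in the range it assumed for simple alcohols that lose methane.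

And the geometry? The forecaster pictured C6-C8 as stretched beyond a normal single bond at the saddle point. The new C6-H9 contact was expected to be still noticeably long there. The forecaster weighed the stretched carbon-carbon bond against a hydrogen transfer that it expected to be incomplete, and it concluded that the transition state should be central.

Turn to the calculation, geometry before energy. Take the departing methyl group and its old bond: the optimised structures have C6-C8 at 1.52 Å at the reactant end of the path and C6-C8 at 1.95 Å at the transition state. On that stretch, the forecast of 2.10 Å for C6-C8 is 0.15 Å longer than the calculated value and counts as a hit. Where is the hydrogen at that moment? The saddle point shows O9-H9 at 1.34 Å and C6-H9 at 1.37 Å. The forecast of 1.45 Å for C6-H9 is 0.08 Å longer than the calculated value and counts as a hit.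

Which motion carries the molecule over the top? The saddle point has a single imaginary frequency of 2060i cm-1, and of the stretching of the three forming and breaking bonds in the imaginary mode, C6-H9 makes up 55%. Beside it, of the stretching of the three forming and breaking bonds in the imaginary mode, O9-H9 makes up 44%.

How high is the top? A word on conventions: what follows is electronic energy at ωB97M-V/def2-TZVP on geometries from B3LYP-D3(BJ)/def2-SVP in the gas phase wherever nothing else is named, with each barrier counted from the minimum at the reactant end of the path. For this loss of methane the calculation gives a barrier in electronic energy above the minimum at the reactant end of the path at ωB97M-V/def2-TZVP//B3LYP-D3(BJ)/def2-SVP in the gas phase that comes to 88.5 kcal/mol. As for that height, the blind forecast of 84.0 kcal/mol for the barrier in electronic energy above the minimum at the reactant end of the path at ωB97M-V/def2-TZVP//B3LYP-D3(BJ)/def2-SVP in the gas phase lies 4.5 kcal/mol under the calculated value.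

How far have the bonds come at the saddle point? You need one definition here: by bond order is meant the Wiberg bond order in the IAO basis, by charge the IAO charge, at B3LYP-D3(BJ)/def2-SVP. For the new bond, C6-H9 has covered 29% of the way to its product bond order at the transition state. For the bond between oxygen and hydrogen, O9-H9 has covered 74% of the way to its product bond order, and for the carbon-carbon bond, C6-C8 has covered 53% of the way to its product bond order. Over the set, on average the three forming and breaking bonds stand at 52% of their change in bond order. That leaves the place of the saddle point along the path, where the blind forecast that the transition state would be central holds: the saddle point is central.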